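`COC(=O)[C:9]1=[CH:2]C[CH:1]=[CH:4]1.C1COC([CH:6]=[O:7])O1`

An ester group sits on C9 of the five-membered ring, right next to C2. At the far end of the diene, C1 carries only its hydrogen and is doubly bonded to C4. The partner is an aldehyde whose carbon C6 bears a five-membered ring with two oxygen atoms, and O7 is its carbonyl oxygen. As drawn, the change is `COC(=O)[C:9]1=[CH:2]C[CH:1]=[CH:4]1.C1COC([CH:6]=[O:7])O1>>COC(=O)[C:9]1=[CH:4][C@H:1]2C[C@@H:2]1[O:7][C@H:6]2C1OCCO1`.

As drawn, from left to right, this step is a hetero-Diels-Alder reaction of a diene with a heterodienophile.

Which bonds change? Two bonds form: C1-C6 and C2-O7. C6-O7 drops to a single bond, as do C1-C4 and C9-C2, while C4-C9 rises to a double bond. At the endo transition state the reacting atoms form a ring of six atoms.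

How high should the climb be? The forecaster reasoned that the ester group would draw electron density out of the diene and push the barrier up. It thought that a carbonyl group should be a poorer partner than an alkene, since its carbon-oxygen pi bond is strong.

And the overall energy? The forecaster expected a downhill step. It reasoned that two new sigma bonds would repay the lost carbon-oxygen pi bond and the lost diene conjugation. It expected less gain than from an all-carbon cycloaddition.

Now the numbers. Unless something else is named, barriers are counted from the separated molecules and given in electronic energy, in the gas phase, at ωB97M-V/def2-TZVP//B3LYP-D3(BJ)/def2-SVP. The calculation arrives at a barrier that comes to 12.7 kcal/mol above the separated molecules, in electronic energy at ωB97M-V/def2-TZVP//B3LYP-D3(BJ)/def2-SVP in the gas phase. On the height of this climb, the blind forecast of 25.0 kcal/mol for the barrier in electronic energy above the separated molecules at ωB97M-V/def2-TZVP//B3LYP-D3(BJ)/def2-SVP in the gas phase was 12.3 kcal/mol too high.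

What does the bare electronic energy leave out? Zero-point energy is the vibrational energy that a molecule keeps even at absolute zero. Adding it brings a barrier that comes to 15.1 kcal/mol above the separated molecules, in electronic energy with zero-point energy at ωB97M-V/def2-TZVP//B3LYP-D3(BJ)/def2-SVP in the gas phase. Enthalpy comes next, with a barrier that comes to 14.2 kcal/mol above the separated molecules, in enthalpy at ωB97M-V/def2-TZVP//B3LYP-D3(BJ)/def2-SVP in the gas phase. Free energy opens with a barrier that comes to 29.0 kcal/mol above the separated molecules, in free energy (harmonic, 1 atm) at ωB97M-V/def2-TZVP//B3LYP-D3(BJ)/def2-SVP in the gas phase. The low-mode treatment then gives a barrier that comes to 29.7 kcal/mol above the separated molecules, in free energy (low modes after Grimme, 1 atm) at ωB97M-V/def2-TZVP//B3LYP-D3(BJ)/def2-SVP in the gas phase. A change of standard state leads to a barrier that comes to 27.8 kcal/mol above the separated molecules, in free energy (low modes after Grimme, 1 M) at ωB97M-V/def2-TZVP//B3LYP-D3(BJ)/def2-SVP in the gas phase.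

What does the choice of functional do on unchanged geometries? The barrier in electronic energy above the separated molecules in the gas phase, always with the saddle point and the minima on both sides as optimised at B3LYP-D3(BJ)/def2-SVP, comes to 8.0 kcal/mol at B3LYP-D3(BJ)/def2-SVP, 14.0 kcal/mol at M06-2X/def2-TZVP, 5.3 kcal/mol at PBE0-D3(BJ)/def2-SVP, 13.8 kcal/mol at ωB97X-D/6-311+G(d,p) and 12.7 kcal/mol at ωB97M-V/def2-TZVP.

What does a continuum solvent do? Going from the gas phase to the SMD (solvation model based on density) continuum model of toluene at B3LYP-D3(BJ)/def2-SVP, in electronic energy, raises the barrier, counted from the separated molecules, by 1.9 kcal/mol. Going from the gas phase to the SMD (solvation model based on density) continuum model of acetonitrile at B3LYP-D3(BJ)/def2-SVP, in electronic energy, raises the barrier, counted from the separated molecules, by 2.2 kcal/mol.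

Where does the step lead? The path reaches a reaction energy that comes to -10.7 kcal/mol between the minima at the two ends of the path, in electronic energy at ωB97M-V/def2-TZVP//B3LYP-D3(BJ)/def2-SVP in the gas phase. The separated molecules show a reaction energy that comes to -17.7 kcal/mol between the separate, relaxed molecules of the two sides, in electronic energy at ωB97M-V/def2-TZVP//B3LYP-D3(BJ)/def2-SVP in the gas phase. The blind forecast of -13.0 kcal/mol for the reaction energy in electronic energy between the separate, relaxed molecules of the two sides at ωB97M-V/def2-TZVP//B3LYP-D3(BJ)/def2-SVP in the gas phase was 4.7 kcal/mol too high.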